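The bonds to be made and broken can be named by their atom labels once the step is drawn: `COc1ccccc1[C-:5]([CH:4]=[CH2:6])[N+:3]#[C:2]C>>COc1ccccc1[C:5]1=[CH:4][CH2:6][C:2](C)=[N:3]1`. As drawn, from left to right, this step is a 1,5-electrocyclisation of a C-vinyl nitrile ylide. On the left stands an open-chain ylide, one molecule with two formal charges: C5 carries the negative charge and N3 the positive charge. On the right stands a neutral molecule with a five-membered ring, whose ring atoms are C5, C4, C6, C2 and N3. One new bond has to be made, C2-C6, and it closes that ring by joining the nitrile carbon C2 to the methylene end C6 of the vinyl group. No bond breaks: the drawing has none that is gone on the right. The other drawn changes are changes of bond multiplicity. C4-C6, the double bond of the vinyl group, drops to a single bond. C5-C4 rises to a double bond. C2-N3 is drawn triple on the left and double on the right. At the reacting atoms, C2 bears a methyl group, C6 two hydrogens and C4 one hydrogen. C5 bears an aryl ring with a methoxy group ortho to the point of attachment.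

Geometries, harmonic frequencies and energies are all computed at B3LYP-D3(BJ)/def2-SVP in the gas phase; the class is one in which one molecule becomes another; for both reaction energies the reactant side's energy is taken off the product side's: a difference between the reactant and the product, each at its lowest located minimum; free energies are for ideal gases at 298.15 K, each species at 1 atm. This step has an electronic reaction energy of -44.6 kcal/mol; in free energy it stands at -41.0 kcal/mol: a correction of +3.6 kcal/mol. Of this correction +1.0 kcal/mol is zero-point energy and thermal enthalpy and +2.6 kcal/mol the entropy term. Leaving the class aside and counting all 14,077 computed steps in which one molecule becomes another, none larger than 26 non-hydrogen atoms, the middle one of the corrections is 0.0 kcal/mol; four in five stay between -1.7 kcal/mol and +2.8 kcal/mol; for a step whose class is not counted, that gives: the electronic reaction energy as it stands, margin 2.8 kcal/mol. The 99 steps counted for this class have their median correction at +3.4 kcal/mol, and four in five of the corrections lie between +2.6 kcal/mol and +4.0 kcal/mol; the step told here stands inside that range. With the class known, add 3.4 kcal/mol to a further step's electronic reaction energy to get the one in free energy, with a margin of 0.8 kcal/mol, as far as that range reaches from the median; a margin here is on the correction alone, not on the reaction energy's own accuracy. Here the rule by the count of molecules leaves -44.6 kcal/mol as it stands, and the calculation gives -41.0 kcal/mol: a gap of 3.6 kcal/mol, outside that rule's margin of 2.8 kcal/mol. The class's rule yields -44.6 kcal/mol plus 3.4 kcal/mol, that is -41.2 kcal/mol, and leaves 0.2 kcal/mol to the computed -41.0 kcal/mol: inside the class's margin of 0.8 kcal/mol; on this step the class's rule is the closer of the two. With the geometries unchanged, a better level, ωB97M-V/def2-TZVP, gives this step an electronic reaction energy of -53.3 kcal/mol.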